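`c1(sn[c:3]([nH]1)[C@@H:6]1[CH2:8][CH2:2][CH2:5][CH2:1][C@@H:4]1[C:7](Nc1cc(Cl)cc(c1)Cl)=O)=O`

An amide carbonyl carbon C7, whose nitrogen carries a dichlorophenyl ring, sits on C4, and C3 of a ring built from carbon, nitrogen and sulfur sits on the neighbouring C6: `c1(sn[c:3]([nH]1)[C@@H:6]1[CH2:8][CH2:2][CH2:5][CH2:1][C@@H:4]1[C:7](Nc1cc(Cl)cc(c1)Cl)=O)=O`

The neural network potential OrbMol v2 gave coordinates and energies. The moving part is the carbocycle C4-C1-C5-C2-C8-C6, closed by the bond between C6 and C4, and C1, C5, C2 and C8 carry hydrogens alone. No bond forms or breaks: this is a cyclohexane ring passing out of its chair. In the chair, C7 on C4 is axial and C3 on C6 is equatorial. The path starts from this chair, which need not be the lower one.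

The forecaster reasoned that the ring carbons had to pass through a half-chair-like crest with several ring torsions nearly eclipsed, which kept the barrier near that of plain cyclohexane. With both groups on the neighbouring carbons C4 and C6, the torsion about that bond seemed to matter most. The axial amide carbon C7 was taken to suffer crowding from axial hydrogens on its face, and the relief as the ring flattened was thought to lower both crest and end a little against the parent ring. Against this stood the risk that the crest squeezed the C7-C4-C6-C3 torsion toward eclipsing and pressed the amide onto the flat heterocycle, but the forecaster judged that the path avoided this by placing the flattening among the unsubstituted carbons C1, C5, C2 and C8, leaving the net change small. A gas-phase hydrogen bond from the ring nitrogen hydrogen to the carbonyl oxygen on C7 seemed likely to favour the start a little, though the twist-boat was thought able to keep most of it by adjusting the torsion. The dichlorophenyl group was treated as remote, a passenger in the motion. The forecast therefore put the twist-boat a little below the parent's and the barrier about level with the parent's.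

The potential mimics ωB97M-V with def2-TZVPD. The ring starts as a chair and finishes as a twist-boat. The total pucker of the ring goes from 0.55 Å in the chair to 0.59 Å in the transition structure and to 0.80 Å in the twist-boat. The step stops before the inverted chair, which was left out. The energies of the path follow. Barriers start from the starting minimum, in gas-phase electronic energy, where nothing else is named. This step has a barrier of 9.2 kcal/mol in electronic energy. The path was traced from one starting conformer. The guess for the barrier in electronic energy, 10.0 kcal/mol, lay 0.8 kcal/mol too high. Thermal terms turn this into a free energy barrier of 9.6 kcal/mol at 298 K (Grimme's treatment of low modes). The saddle point also stands at 5.9 kcal/mol in electronic energy for the reverse step. The step ends 3.3 kcal/mol above its start in electronic energy. For the end minus the start in electronic energy the guess came to 4.5 kcal/mol, 1.2 kcal/mol too high. The free energy of the step at 298 K comes to 3.4 kcal/mol.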